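Notes on this one, for later. Reactant end first, with every bond as drawn: `C[O:1][C@@:9]1(C[N+](=O)[O-])[N:2]=[N:8]1`. The ring is three-membered: C9, N2 and N8. C9 has four neighbours here, namely N2, N8, the methoxy oxygen O1 and the methylene carbon of the side chain, which carries the nitro group. N2 and N8 have no neighbours outside the ring, and a double bond joins them. The formal charges as drawn sit in the nitro group alone, plus on its nitrogen and minus on one of its oxygens, and the molecule is neutral overall.

As drawn, the whole step is `C[O:1][C@@:9]1(C[N+](=O)[O-])[N:2]=[N:8]1>>C[O:1][C:9]C[N+](=O)[O-].[N:2]#[N:8]`. As drawn, from left to right, this step is a loss of dinitrogen from a diazirine to a carbene. Reading across the arrow, two bonds break, C9-N2 and C9-N8, so the ring opens and N2 and N8 leave as one molecule. N2-N8 is drawn double on the left and triple on the right. C9 stands with two neighbours on the right, O1 and the methylene carbon. The methoxy group, the methylene and the nitro group are drawn alike on both sides.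

Some conventions for these notes. What follows is electronic energy at B3LYP-D3(BJ)/def2-SVP in the gas phase wherever nothing else is named, with each barrier counted from the minimum at the reactant end of the path. By bond order is meant the Wiberg bond order in the IAO basis.

Now the open points, one at a time, along the path. Where does the transition state lie? The transition state lies at 33% of the stretch of the path in which the bonds change. At that spot, the atoms to watch are C9, N2 and N8: at 33% of the stretch of the path in which the bonds change the electronic energy at B3LYP-D3(BJ)/def2-SVP in the gas phase is 26.1 kcal/mol above the minimum at the reactant end of the path, with C9-N2 at 2.02 Å (bond order 0.47), C9-N8 at 1.73 Å (0.64). How far have the bond changes come there? Judged by how far the bond changes have come, the transition state is central. And how high is the barrier for this step? The calculation gives a 26.1 kcal/mol barrier in electronic energy above the minimum at the reactant end of the path at B3LYP-D3(BJ)/def2-SVP in the gas phase. Right beside it stands a 28.8 kcal/mol barrier in electronic energy above the minimum at the reactant end of the path at ωB97M-V/def2-TZVP//B3LYP-D3(BJ)/def2-SVP in the gas phase. The path has a single stage.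

What is left of C9-N2 and C9-N8 at the close of the stretch in which the bonds change? At 100% of the stretch of the path in which the bonds change the electronic energy at B3LYP-D3(BJ)/def2-SVP in the gas phase is 7.1 kcal/mol above the minimum at the reactant end of the path, with C9-N2 at 2.75 Å (bond order 0.04), C9-N8 at 2.53 Å (0.06). At 100% of that stretch the path is not yet at its end: the energy there lies 6.4 kcal/mol above the minimum at the product end of the path. For the whole step there is a reaction energy in electronic energy between the minima at the two ends of the path at B3LYP-D3(BJ)/def2-SVP in the gas phase that comes to 0.7 kcal/mol. B3LYP-D3(BJ)/def2-SVP puts this step's reaction energy too high: on the same geometries ωB97M-V/def2-TZVP gives -2.8 kcal/mol. In electronic energy the step is therefore downhill, not uphill.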